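`CO[C:4]([O:5][CH2:9][C:8](c1ccccc1)=[CH2:2])=[S:3]>>CO[C:4](=[O:5])[S:3][CH2:2][C:8](c1ccccc1)=[CH2:9]`

`CO[C:4]([O:5][CH2:9][C:8](N(C)C(C)=O)=[CH2:2])=[S:3]>>CO[C:4](=[O:5])[S:3][CH2:2][C:8](N(C)C(C)=O)=[CH2:9]`

One class holds both reactions shown: taken from left to right as drawn, either one is a [3,3] rearrangement of an O-allylic thiono compound to the S-allylic thiolo compound, drawn as one step.

One group is swapped and nothing else: the phenyl member has a phenyl ring on C8, and the acetyl(methyl)amino member has a nitrogen there, bearing a methyl and an acetyl group. Now the two ends, same for both members. Left-hand side: C4 bears a methoxy group, is double-bonded to S3 and singly bonded to O5; O5 is joined to the methylene carbon C9, C9 to C8, and C8 is double-bonded to the terminal methylene carbon C2. Right-hand side: S3-C2 is a new bond and O5-C9 is lost. C4-O5 rises to a double bond and S3-C4 drops to a single bond. C9-C8 rises to a double bond and C8-C2 drops to a single bond. So the right-hand side has O5 as a carbonyl oxygen on C4, S3 bridging C4 and C2, and C9 as the terminal methylene carbon. Location of the swapped group, worth noting: on both sides it stands directly on C8, which is itself an atom whose bonds change, with C2 and C9 as its neighbours.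

The reaction energies compared are electronic ones, for the gas phase; at neither level is a structure relaxed again: reactants and products stand as optimised at B3LYP-D3(BJ)/def2-SVP; which member has the lower, that is the more negative, reaction energy is said only for differences above 1.0 kcal/mol; either member's reaction energy is a difference between the reactant and the product, each at its lowest located minimum: right-hand side less left-hand side.

For the reaction energy at B3LYP-D3(BJ)/def2-SVP the calculation returns -15.0 kcal/mol for the phenyl member and -15.3 kcal/mol for the acetyl(methyl)amino member; neither is named as the lower, since 0.3 kcal/mol is too close to call.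

At B3LYP-D3(BJ)/def2-TZVP, -17.6 kcal/mol is computed as the reaction energy of the phenyl member, -16.4 kcal/mol as that of the acetyl(methyl)amino member: the phenyl member is lower in reaction energy by 1.2 kcal/mol.

Subtracting the phenyl member's reaction energy from the acetyl(methyl)amino member's gives the energy of a formal exchange: the acetyl(methyl)amino member's reaction forwards, the phenyl member's backwards.

On going from B3LYP-D3(BJ)/def2-SVP to B3LYP-D3(BJ)/def2-TZVP the reaction energy of the phenyl member shifts by -2.6 kcal/mol, the one of the acetyl(methyl)amino member by -1.1 kcal/mol; the difference between the two changes by 1.5 kcal/mol, from -0.3 kcal/mol to +1.2 kcal/mol.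

From 121 reactions of this class 143 pairs were formed and counted: 0.4 kcal/mol is the median size of a difference's change, 2.5 kcal/mol that of a reaction energy's shift; in eight pairs out of ten the change is 0.7 kcal/mol or less; of 64 pairs with a lower member at B3LYP-D3(BJ)/def2-SVP, that member is still the lower at B3LYP-D3(BJ)/def2-TZVP in 52, the other one in none, and the call is too close in 12; this pair is one of the pairs counted for the class.

Looking ahead to the next pair of this class, carry the difference at B3LYP-D3(BJ)/def2-SVP over unchanged; eight times out of ten the difference at B3LYP-D3(BJ)/def2-TZVP lies within 0.7 kcal/mol of that; of the 64 ranked pairs the ranking survives in 52; one reaction energy alone shifts by 2.5 kcal/mol in the median, at least double the 0.4 kcal/mol of a difference; the accuracy of either level is not what these counts test.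

Held against that rule, this pair's difference changes by 1.5 kcal/mol, outside the rule's 0.7 kcal/mol; no ranking can be given at B3LYP-D3(BJ)/def2-SVP; at B3LYP-D3(BJ)/def2-TZVP the phenyl member is the lower.

How often such an estimate holds was counted on some computed cases of the class; for further cases it may hold less often.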